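`CC(=O)[C:3]#[N+:2][O-:1].O=[N+]([O-])[CH:9]=[CH2:8]`

Student: How far does the barrier of this cycloaddition depend on the level at which it is evaluated?

Tutor: Begin with the ring of atoms in which the bonds change. At the saddle point the reacting atoms O1, N2, C3, C8 and C9 form a ring of five. Three of them come from `CC(=O)[C:3]#[N+:2][O-:1]`, where C3 carries an acetyl group, is triply bonded to N2, and N2 bears the formal positive charge beside the negative O1. The other two come from `O=[N+]([O-])[CH:9]=[CH2:8]`, in which C9 holds the nitro group and C8 is the methylene end. Joining the two chains at their ends gives `CC(=O)[C:3]1=[N:2][O:1][C@H:9]([N+](=O)[O-])[CH2:8]1`. In this step C3-C8 forms and O1-C9 forms. Within the chains, C3-N2 drops to a double bond and C8-C9 drops to a single bond. The nitro group ends up on the carbon next to the ring oxygen, and the acetyl group stays on C3.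

The saddle point and the minima on both sides were optimised at B3LYP-D3(BJ)/def2-SVP in the gas phase. Every other level is a single point on those geometries. That leaves two questions. What does going to each of the other levels do to the barrier? And how high is the barrier at each of them?

A convention comes before any energy: energies are given in electronic energy at B3LYP-D3(BJ)/def2-SVP in the gas phase, unless something else is named, and a barrier is counted from the separated molecules.

Now the shifts, taken level by level. Keep the basis set and take away the dispersion term: set against B3LYP-D3(BJ)/def2-SVP, B3LYP/def2-SVP//B3LYP-D3(BJ)/def2-SVP raises the barrier, counted from the separated molecules, by 6.1 kcal/mol, both in electronic energy in the gas phase. Next, put the dispersion term back and exchange the basis set: set against B3LYP-D3(BJ)/def2-SVP, B3LYP-D3(BJ)/6-31G(d)//B3LYP-D3(BJ)/def2-SVP lowers the barrier, counted from the separated molecules, by 1.2 kcal/mol, both in electronic energy in the gas phase. Finally, return to the basis set of the geometry and exchange the functional: set against B3LYP-D3(BJ)/def2-SVP, PBE0-D3(BJ)/def2-SVP//B3LYP-D3(BJ)/def2-SVP moves the barrier, counted from the separated molecules, by 0.0 kcal/mol, which counts as about the same, both in electronic energy in the gas phase.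

With the shifts in hand, how high is the barrier itself at each level? In the same order of levels, on the geometries optimised at B3LYP-D3(BJ)/def2-SVP, the saddle point's and those of the minima on both sides, the barrier in electronic energy above the separated molecules in the gas phase comes to 3.6 kcal/mol at B3LYP-D3(BJ)/def2-SVP, 9.6 kcal/mol at B3LYP/def2-SVP, 2.3 kcal/mol at B3LYP-D3(BJ)/6-31G(d) and 3.6 kcal/mol at PBE0-D3(BJ)/def2-SVP.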